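In `[N:2](/c1ccc(cc1)F)=[CH:9]/[C@@H]1[C@@]2(CO2)CC[C@H]2C(C)(C)[C@H]2[C@@H]1C(=C)C=O.[N:11]1([C:10]2CCCC[CH:5]=2)[C@H]([C:8]([OH:4])=O)CCC1>>C1CCC/[C:10]([C@@H:5]1[C@H:9]([NH:2]c1ccc(F)cc1)[C@@H]1[C@]2(CC[C@H]3C(C)([C@H]3[C@@H]1C(C=O)=C)C)CO2)=[N+:11]1/CCC[C@H]1[C:8](=O)[O-:4]`, C9 is the imine carbon of the substrate, double-bonded to N2, which carries a para-fluorophenyl group, and the ring carbon on C9 stands beside the epoxide carbon. In the cyclohexanone proline enamine, N11 belongs to the pyrrolidine ring and is bonded to C10, and C10 is double-bonded to C5 of the cyclohexene ring. The ring carbon next to N11 carries the carboxylic acid group, with C8, O4 and H4. The drawing shows an addition of a proline enamine to an imine. Between the two sides C9-C5 forms, N2-H4 forms and H4-O4 breaks. C10-C5 becomes a single bond, N11-C10 becomes double and C9-N2 becomes single. In the product N11 carries a formal positive charge and O4 a formal negative charge.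

How high is the barrier of this step? Which number does it become in another kind of energy, and from where is it counted? A convention comes in here: gas-phase electronic energy is meant, counted from the separate molecules, save where noted. A neural network potential named OrbMol v2 yielded the geometries and energies. This step has a barrier that comes to 4.1 kcal/mol above the isolated molecules, in electronic energy. The path was followed from one initial conformer.

What does the thermal treatment do to that number? The treatment of low modes after Grimme gives each vibration an entropy between that of a harmonic oscillator and that of a free rotor, closer to the rotor the softer the vibration, while zero-point energy and enthalpy stay harmonic. The barrier counted from the isolated molecules grows by 15.6 kcal/mol once free energy (low modes treated after Grimme, 1 atm and 298 K) replaces electronic energy. The step then has a barrier that comes to 19.7 kcal/mol above the separate molecules, in free energy.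

From where is the barrier counted? Two partners offer two possible zeros for the count. From the two partners' complex the electronic barrier is 13.8 kcal/mol higher than from the isolated molecules. The same saddle point has a barrier that comes to 17.9 kcal/mol above the two partners' complex, in electronic energy. Beside it stands a barrier that comes to 18.7 kcal/mol above the partners' complex, in free energy.

Where does the step lead? The step shows a reaction energy of -4.4 kcal/mol from one end of the path to the other (counted from the reactants' complex, not from the isolated molecules), in electronic energy. The potential imitates ωB97M-V with def2-TZVPD. A shift fitted to DFT on steps of this kind lowered the energy of the saddle point by three tenths of a kcal/mol.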